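Question: for the exo addition of a methyl-substituted five-membered diene ring to a trifluoromethyl aldehyde, how high is the barrier, what are the lengths of the two new bonds at the saddle point, and where on the path does that saddle point lie?

On seeing the structures, the forecaster thought of a cycloaddition in which the carbonyl group would take the place of the alkene partner. The forecaster reasoned that the trifluoromethyl group should make the carbonyl group hungry for electrons, and that the methyl-bearing ring should be a willing counterpart. It reasoned further that a five-membered ring should keep the two ends of its diene near each other, which would spare some of the climb. From these two thoughts the forecaster concluded that the barrier would lie on the easy side for a cycloaddition.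

On the geometry, the forecaster argued that the carbonyl carbon should be the electrophilic end of the aldehyde, so that its bond to the unsubstituted end of the diene would be the tighter contact at the saddle point. The forecaster pictured the methyl group as a support for positive character on the carbon that bears it, so that the bond from that carbon to oxygen would still be stretched out. Both lengths were guessed accordingly, the carbon-oxygen one as the greater.

On the position of the saddle point, the forecaster reasoned that the reaction should release energy, that the two molecules should suit each other electronically, and that the carbon-oxygen contact would remain unfinished. The forecaster inferred from this an early transition state.

Now the structures as drawn. In what follows, partner A is `C[C:7]1=[CH:4][CH:1]=[CH:6]C1`, which bears C1, C4, C6 and C7, and partner B is `[O:5]=[CH:3]C(F)(F)F`, which bears C3 and O5. C7 carries the methyl group, and C6 is the other end of the diene, next to the methylene group of the ring. C3 carries the trifluoromethyl group. Two bonds form: C6-C3 is a new bond between carbons, and C7-O5 closes the oxygen bridge. Within the ring, C6-C1 drops to a single bond, C4-C7 drops to a single bond, and C1-C4 rises to a double bond. The carbonyl bond C3-O5 drops to a single bond. The reacting atoms form a ring of six atoms at the saddle point, and the approach treated is the exo one.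

Geometry comes next. The optimised saddle point has a C6-C3 distance of 1.95 Å at the transition state. For this carbon-carbon contact, the forecast of 2.12 Å for C6-C3 came out 0.17 Å too long. The oxygen end of the aldehyde stands at a C7-O5 distance of 2.22 Å. The forecast of 2.40 Å for C7-O5 came out 0.18 Å too long.

The energy question needs a convention: barriers are counted from the separated molecules; unless something else is named they are given in electronic energy, in the gas phase, at ωB97M-V/def2-TZVP//B3LYP-D3(BJ)/def2-SVP. The calculation finds a barrier of 8.6 kcal/mol in electronic energy above the separated molecules at ωB97M-V/def2-TZVP//B3LYP-D3(BJ)/def2-SVP in the gas phase. As to the height of this climb, the blind forecast of 17.0 kcal/mol for the barrier in electronic energy above the separated molecules at ωB97M-V/def2-TZVP//B3LYP-D3(BJ)/def2-SVP in the gas phase came out 8.4 kcal/mol too high.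

What remains is the place of the saddle point on the path, and that is read from bond orders; bond orders are Wiberg bond orders in the IAO basis and charges are IAO charges, at B3LYP-D3(BJ)/def2-SVP. In these terms C6-C3 has covered 52% of the way to its product bond order at the transition state, and C7-O5 has covered 27% of the way to its product bond order. Over the pair, on average the two forming bonds stand at 40% of their change in bond order. Turning to the position: the blind forecast that the transition state would be early holds: the saddle point is early.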